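`CC(C)(C)[C@@H:1]([C:4](C)=[O:5])[SiH3:6]`

What happens to the silicon shift in this ketone when the tert-butyl group on C1 is replaced by a 4-pyridyl group?

The whole difference is one group on one carbon, and we can begin there. The tert-butyl member runs as `CC(C)(C)[C@@H:1]([C:4](C)=[O:5])[SiH3:6]>>CC(C)(C)/[CH:1]=[C:4](\C)[O:5][SiH3:6]`. The 4-pyridyl member starts from `C[C:4](=[O:5])[C@H:1]([SiH3:6])c1ccncc1` and follows the same drawn change. Read the drawing slowly. In both reactants C1 carries a hydrogen, the varied group, the silicon atom Si6 and the carbonyl carbon C4, and C4 carries a methyl group and the oxygen O5. Across the reaction, Si6-C1 breaks and Si6-O5 forms. C1-C4 rises to a double bond, and C4-O5 drops to a single bond. The varied group stands directly on C1, an atom whose bond to silicon breaks. O5, where the new bond forms, sits two bonds away from C1, through C4.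

That leaves several things open. How high is the barrier in each member? At the transition state, how long is the breaking bond on the changed carbon, and how long is the forming bond at the oxygen? What charge sits on O5? Where does each step end?

Take the barrier to begin with. Barriers are counted from the reactant at its lowest located minimum; unless something else is named they are given in electronic energy, in the gas phase, at ωB97M-V/def2-TZVP//B3LYP-D3(BJ)/def2-SVP. For this pair, from the 4-pyridyl member to the tert-butyl member the barrier in electronic energy above the reactant at its lowest located minimum at ωB97M-V/def2-TZVP//B3LYP-D3(BJ)/def2-SVP in the gas phase goes up by 1.6 kcal/mol, from 23.7 kcal/mol to 25.3 kcal/mol.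

Now we can look at the two transition states, and one word on terms belongs here: the charges are IAO charges and the bond orders are of Wiberg's kind, in the IAO basis, at B3LYP-D3(BJ)/def2-SVP. The group sits on C1, and the bond to ask about at that atom is Si6-C1. The optimised tert-butyl structure has Si6-O5 at 1.91 Å and Si6-C1 at 2.25 Å at the transition state of the tert-butyl member. The optimised 4-pyridyl structure has Si6-O5 at 1.95 Å and Si6-C1 at 2.25 Å at the transition state of the 4-pyridyl member. The two members are about the same in the Si6-C1 distance, the charge on Si6 and the charge on C1, all at the transition state.

Then turn to the atom that receives the silicon. Si6-O5 at the transition state of the 4-pyridyl member, 1.95 Å, is longer than that bond at the transition state of the tert-butyl member, 1.91 Å. What does O5 itself carry at this point? In the calculation it holds -0.50 e on O5 at the transition state of the tert-butyl member, against -0.48 e on O5 at the transition state of the 4-pyridyl member.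

How evenly do the two silicon bonds change? Si6-C1 and Si6-O5 are about equally far along at the transition state of the 4-pyridyl member. As for the place of the saddle point on the path, the transition state is central in both members.

Each step ends with silicon on oxygen and a carbon-carbon double bond, as `C/C(=C\C(C)(C)C)O[SiH3]` for the tert-butyl member and `C/C(=C\c1ccncc1)O[SiH3]` for the 4-pyridyl member. Comparing these two ends with their reactants, the reaction energy in electronic energy between the separate, relaxed molecules of the two sides at ωB97M-V/def2-TZVP//B3LYP-D3(BJ)/def2-SVP in the gas phase for the tert-butyl member, -7.0 kcal/mol, is higher than that for the 4-pyridyl member, -9.7 kcal/mol.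

One thing remains for you to weigh: the pair of barriers at the level that supplied the geometries. The barrier in electronic energy above the reactant at its lowest located minimum at B3LYP-D3(BJ)/def2-SVP in the gas phase for the 4-pyridyl member, 26.4 kcal/mol, is lower than that for the tert-butyl member, 29.4 kcal/mol.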